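`C[C@@:5]12[C@@H](C(F)(F)F)[C@H](C#N)[C@@H:9]([N:1]=[N:6]1)[N:7]=[N:8]2`

The bridgehead carbon C5 of the reactant carries a methyl group, and the ring carbon next to it carries a trifluoromethyl group. The other bridgehead, C9, carries a hydrogen, and its ring neighbour carries a cyano group. Each bridgehead is bound to two nitrogens, and three bridges join C5 to C9: the pair N6 and N1, the pair N8 and N7, and the two substituted carbons. The step as drawn is `C[C@@:5]12[C@@H](C(F)(F)F)[C@H](C#N)[C@@H:9]([N:1]=[N:6]1)[N:7]=[N:8]2>>C[C:5]1=[N:6][N:1]=[CH:9][C@@H](C#N)[C@@H]1C(F)(F)F.[N:7]#[N:8]`. The step drawn here, read from left to right, is a retro-Diels-Alder loss of dinitrogen from the bridged adduct of an azine and an alkene or allene.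

Two bonds break, C5-N8 and N7-C9, and N7 and N8 leave as dinitrogen. What remains is a six-membered ring of C5, N6, N1, C9 and the two substituted carbons, which keep their groups in the drawing. In that ring C5-N6 rises to a double bond, C9-N1 rises to a double bond, and N1-N6 drops to a single bond; in the departing dinitrogen N7-N8 rises to a triple bond.

How high is the saddle point that separates these two structures? From where is that height counted when one molecule enters the step? And what becomes of the number when the same structures are taken to other levels of theory?

Any answer needs a convention: unless something else is named, barriers are counted from the reactant at its lowest located minimum and given in electronic energy, in the gas phase, at ωB97M-V/def2-TZVP//B3LYP-D3(BJ)/def2-SVP. For the step as drawn, the calculation finds an 11.4 kcal/mol barrier above the reactant at its lowest located minimum, in electronic energy at ωB97M-V/def2-TZVP//B3LYP-D3(BJ)/def2-SVP in the gas phase. The minimum at the reactant end of the path offers a starting point of its own, and from it the same saddle point carries an 11.4 kcal/mol barrier above the minimum at the reactant end of the path, in electronic energy at ωB97M-V/def2-TZVP//B3LYP-D3(BJ)/def2-SVP in the gas phase.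

Now the level of theory. Level after level on the same structures (the saddle point and the minima on both sides, from B3LYP-D3(BJ)/def2-SVP), the barrier in electronic energy above the reactant at its lowest located minimum in the gas phase reads 8.5 kcal/mol at B3LYP-D3(BJ)/def2-SVP, 7.1 kcal/mol at B3LYP-D3(BJ)/def2-TZVP, 10.2 kcal/mol at M06-2X/6-311+G(d,p), 10.1 kcal/mol at M06-2X/def2-TZVP and 11.4 kcal/mol at ωB97M-V/def2-TZVP. Three of these levels remain to be held, one by one, against the level on which the geometry was optimised. The comparison opens with the larger basis of the same method: set against B3LYP-D3(BJ)/def2-SVP, B3LYP-D3(BJ)/def2-TZVP//B3LYP-D3(BJ)/def2-SVP lowers the barrier, counted from the reactant at its lowest located minimum, by 1.4 kcal/mol; both barriers are in electronic energy in the gas phase. In the next comparison, set against B3LYP-D3(BJ)/def2-SVP, M06-2X/6-311+G(d,p)//B3LYP-D3(BJ)/def2-SVP raises the barrier, counted from the reactant at its lowest located minimum, by 1.7 kcal/mol; both barriers are in electronic energy in the gas phase. And for the last of the three, set against B3LYP-D3(BJ)/def2-SVP, M06-2X/def2-TZVP//B3LYP-D3(BJ)/def2-SVP raises the barrier, counted from the reactant at its lowest located minimum, by 1.6 kcal/mol; both barriers are in electronic energy in the gas phase.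

The path ends with a reaction energy that comes to -37.1 kcal/mol between the minima at the two ends of the path, in electronic energy at B3LYP-D3(BJ)/def2-SVP in the gas phase. The calculation also has a reaction energy that comes to -38.9 kcal/mol between the minima at the two ends of the path, in electronic energy at ωB97M-V/def2-TZVP//B3LYP-D3(BJ)/def2-SVP in the gas phase.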